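`CC(C)[C:9]1=[C:6](Cl)[C:4](=[O:3])[C:7](=[O:10])[O:1]1>>CC(C)[C:9]([C:6](Cl)=[C:4]=[O:3])=[O:1].[C-:7]#[O+:10]`

`Cl[C:6]1=[C:9](C2OCCO2)[O:1][C:7](=[O:10])[C:4]1=[O:3]>>[O+:10]#[C-:7].Cl[C:6]([C:9](C1OCCO1)=[O:1])=[C:4]=[O:3]`

One class holds both reactions shown: taken from left to right as drawn, either one is a loss of carbon monoxide from a furan-2,3-dione to an alpha-oxoketene.

The isopropyl member and the 1,3-dioxolan-2-yl member share one reacting core: on the left-hand side of each stands a single molecule built on a five-membered furan-2,3-dione ring, and on the right-hand side stand two molecules. The ring runs from O1 through C7, C4, C6 and C9 back to O1, with O10 on C7, O3 on C4 and the chlorine on C6. On the right-hand side, C7 and O10 form carbon monoxide, and the other molecule is an open-chain alpha-oxoketene in which C6 links C9 to C4. In both reactions, O1-C7 and C7-C4 break. C7-O10 is a triple bond on the right-hand side. O1-C9 rises to a double bond, and C4-C6 rises to a double bond. C6-C9 drops to a single bond. The one changed group is the substituent on C9: isopropyl in the isopropyl member, and 1,3-dioxolan-2-yl, a second five-membered ring with two oxygens, in the 1,3-dioxolan-2-yl member. On both sides of each reaction it stands on C9, an atom whose own bonds O1-C9 and C6-C9 change, and next to O1, one end of the broken O1-C7.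

Both reaction energies are defined alike: the difference between the separate, relaxed molecules of the two sides, with the left-hand side subtracted; what is compared throughout is the electronic reaction energy at B3LYP-D3(BJ)/def2-SVP; two reaction energies within 1.0 kcal/mol of each other are too close to call; otherwise the more negative one is named as the lower; the same structures, those optimised in the gas phase, are used in both media.

For the reaction energy in the gas phase the calculation returns 25.3 kcal/mol for the isopropyl member and 20.6 kcal/mol for the 1,3-dioxolan-2-yl member; the difference comes to 4.7 kcal/mol, and the lower value belongs to the 1,3-dioxolan-2-yl member.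

Taken in a conductor-like polarizable continuum model of acetonitrile, the reaction energy is 27.6 kcal/mol in the isopropyl member's case and 19.8 kcal/mol in the 1,3-dioxolan-2-yl member's; the 1,3-dioxolan-2-yl member's reaction energy is the lower of the two, by 7.8 kcal/mol.

The difference, the 1,3-dioxolan-2-yl member's reaction energy less the isopropyl member's, is what a formal exchange would cost or give: the 1,3-dioxolan-2-yl member's reaction forwards together with the isopropyl member's backwards.

The shifts from the gas phase to the conductor-like model of acetonitrile are +2.3 kcal/mol (the isopropyl member) and -0.8 kcal/mol (the 1,3-dioxolan-2-yl member); that takes the difference from -4.7 kcal/mol to -7.8 kcal/mol: a change of 3.1 kcal/mol.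

For 341 pairs from 235 reactions of the class, signs aside, the median is 1.7 kcal/mol for a reaction energy's shift and 0.4 kcal/mol for a difference's change, and 1.0 kcal/mol bounds the change in eight pairs out of ten; a lower member is named in the gas phase in 196 pairs; in the conductor-like model of acetonitrile that member stays lower in 185, gives way in 1, and the call is too close in 10; that count includes this pair.

In the case of one more pair from this class, no correction is applied: the difference in the gas phase is taken over in the conductor-like model of acetonitrile, and eight times out of ten that misses by 1.0 kcal/mol or less; of the 196 ranked pairs the ranking survives in 185; for a single reaction energy the median shift is 1.7 kcal/mol, two times the difference's 0.4 kcal/mol or more; the counts compare one setting with the other and give no verdict on the continuum model.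

In this pair the difference changes by 3.1 kcal/mol, outside the rule's 1.0 kcal/mol; in the gas phase as in the conductor-like model of acetonitrile, the lower reaction energy belongs to the 1,3-dioxolan-2-yl member.

How often such an estimate holds was counted on some computed cases of the class; for further cases it may hold less often.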